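`CC(C)(C)O[C@:8](Oc1ccccc1)([N@H+:2]1C[C@@H](N2CCc3cc([N+](=O)[O-])ccc32)C[C@H]1C(=O)N1CCSC1)[O-:10].[nH:6]1[c:5](=[O:9])cccc1`

The bonds to account for are O10-H6 and H2-O9, which form, and N2-H2 and N6-H6, which break, in this reaction as drawn: `CC(C)(C)O[C@:8](Oc1ccccc1)([N@H+:2]1C[C@@H](N2CCc3cc([N+](=O)[O-])ccc32)C[C@H]1C(=O)N1CCSC1)[O-:10].[nH:6]1[c:5](=[O:9])cccc1>>S1CN(C(=O)[C@H]2[N:2]([C@:8](OC(C)(C)C)(Oc3ccccc3)[OH:10])C[C@@H](N3CCc4c3ccc(c4)[N+](=O)[O-])C2)CC1.c1ccc[n:6][c:5]1[OH:9]`. As drawn, the step is a proton relay via 2-pyridone that turns a zwitterionic tetrahedral adduct into the neutral form.

What can be read off the reacting atoms? On the left, N2 bears H2 and a formal positive charge, and O10 bears a formal negative charge. N2 and O10 are both bonded to C8, which also carries a tert-butoxy group and a phenoxy group. The pyridone holds H6 on N6, and O9 is doubly bonded to C5. On the right, N2 and O10 carry no formal charge, O10 bears the former H6, O9 bears the former H2, and N6 has no hydrogen.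

The drawing leaves the rest open. How long are the four bonds at the transition state, and does each hydrogen sit closer to the atom it leaves or to the atom it joins? A length at the transition state needs its neighbours on both sides. The reactant shows an N2-H2 length of 1.05 Å at the path's start and N6-H6 measuring 1.04 Å at the start of the path. The product side has O10-H6 at 1.00 Å at the path's product end and H2-O9 measuring 0.99 Å at the end of the path.

Now the saddle point itself. Which of the two breaking bonds is the longer there? N2-H2 at the saddle, 1.13 Å, is shorter than N6-H6, 1.36 Å. And which of the two forming bonds? H2-O9 at the saddle, 1.43 Å, is longer than O10-H6, 1.15 Å.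

How much bonding does each of the four carry? GFN2-xTB provided the bond orders, of Wiberg's kind. Around H2 the calculation returns N2-H2 with a bond order of 0.65 at the saddle and H2-O9 with a bond order of 0.24. Around H6 stand N6-H6 with a bond order of 0.35 and O10-H6 with a bond order of 0.51.

Two further bonds touch the reacting oxygens. What do they carry at the transition state? The structure there has C8-O10 with a bond order of 1.13 and O9-C5 with a bond order of 1.36.

What does this arrangement cost? The source of both energies and geometries is the neural network potential OrbMol v2. Gas-phase electronic energy is meant, measured from the minimum at the start of the path, save where noted; in that minimum the molecules form a single complex. The computation returns a barrier that comes to 6.6 kcal/mol. And where do the products lie? Computed, this step has a -1.5 kcal/mol reaction energy between the minima at either end, where the products stay together as one complex. The path began from a single starting conformer. The potential was fitted to ωB97M-V with def2-TZVPD. A fit to DFT on steps of this kind lowered the energy of the saddle point by three tenths of a kcal/mol.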